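`[CH3:6][OH:1].CC(C)C[C:7](C(F)(F)F)=[O:2]>>[CH2:6]=[O:1].CC(C)C[C@@H:7](C(F)(F)F)[OH:2]`

`[CH3:6][OH:1].FC(F)(F)[C:7](C1OCCO1)=[O:2]>>[CH2:6]=[O:1].FC(F)(F)[C@H:7](C1OCCO1)[OH:2]`

The two reactions shown share their class: either one, taken from left to right as drawn, is an uncatalysed transfer of two hydrogens from an alcohol to a carbonyl group.

Single change between the two structures: the group on C7 is an isobutyl group in the isobutyl member and a 1,3-dioxolan-2-yl group in the 1,3-dioxolan-2-yl member. In each member the left-hand side holds methanol, with C6 as its carbon and O1 as its oxygen, beside a trifluoromethyl ketone with C7 as its carbonyl carbon and O2 as its carbonyl oxygen. The right-hand side holds formaldehyde and a secondary alcohol, with O2 as the hydroxyl oxygen on C7. For both members the drawing reads the same way: H6-C7 and H1-O2 are new on the right-hand side, while H6-C6 and O1-H1 are gone. C6-O1 rises to a double bond and C7-O2 drops to a single bond. The varied group sits on C7 on both sides, directly on an atom whose bonds change. The isobutyl group joins C7 through its methylene carbon, and its branching carbon stands two bonds from C7. The 1,3-dioxolan-2-yl group joins C7 through the ring carbon between the two oxygens of its five-membered ring, and those two oxygens also stand two bonds from C7.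

Both reaction energies are defined alike: the difference between the separate, relaxed molecules of the two sides, with the left-hand side subtracted; what is compared throughout is the electronic reaction energy in the gas phase; the same structures, those optimised at B3LYP-D3(BJ)/def2-SVP, are used at both levels; which member has the lower, that is the more negative, reaction energy is said only for differences above 1.0 kcal/mol.

The isobutyl member's reaction energy at B3LYP-D3(BJ)/def2-SVP amounts to 0.4 kcal/mol, the 1,3-dioxolan-2-yl member's to -7.0 kcal/mol, so that the 1,3-dioxolan-2-yl member lies 7.4 kcal/mol lower.

At B3LYP-D3(BJ)/def2-TZVP, 2.0 kcal/mol is computed as the reaction energy of the isobutyl member, -4.8 kcal/mol as that of the 1,3-dioxolan-2-yl member; the 1,3-dioxolan-2-yl member's reaction energy is the lower of the two, by 6.8 kcal/mol.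

Subtracting the isobutyl member's reaction energy from the 1,3-dioxolan-2-yl member's gives the energy of a formal exchange: the 1,3-dioxolan-2-yl member's reaction forwards, the isobutyl member's backwards.

Between B3LYP-D3(BJ)/def2-SVP and B3LYP-D3(BJ)/def2-TZVP the shifts in reaction energy are +1.6 kcal/mol for the isobutyl member, +2.2 kcal/mol for the 1,3-dioxolan-2-yl member; the difference was -7.4 kcal/mol and becomes -6.8 kcal/mol: a change of 0.6 kcal/mol.

The count for this class covers 249 pairs built from 225 reactions: a pair's difference changes by a median of 0.4 kcal/mol, against 1.0 kcal/mol for a reaction energy alone, both as sizes; in eight pairs out of ten the change is 0.8 kcal/mol or less; of 157 pairs with a lower member at B3LYP-D3(BJ)/def2-SVP, that member is still the lower at B3LYP-D3(BJ)/def2-TZVP in 146, the other one in none, and the call is too close in 11; this pair was itself counted.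

For one more pair from the class, the difference at B3LYP-D3(BJ)/def2-SVP is kept as the estimate at B3LYP-D3(BJ)/def2-TZVP, with 0.8 kcal/mol either way covering eight cases out of ten; in 146 of the 157 ranked pairs the lower member stays the same; the 0.4 kcal/mol of a difference compares with 1.0 kcal/mol for a reaction energy on its own: at least double; what is measured is the change of level, not the error of either level.

For this pair the rule is off by 0.6 kcal/mol, a miss within the 0.8 kcal/mol that covers eight pairs in ten; the 1,3-dioxolan-2-yl member stays the lower member, at B3LYP-D3(BJ)/def2-SVP and at B3LYP-D3(BJ)/def2-TZVP.

How often such an estimate holds was counted on some computed cases of the class; for further cases it may hold less often.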